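The question is how high the barrier of the step `C[SiH:4](C)[C@H:7]1[CH:6]=[CH:3][CH:1]=[C:2]1c1ccco1>>C[SiH:4](C)[C@@H:6]1[CH:7]=[C:2](c2ccco2)[CH:1]=[CH:3]1` is, and which number deserves that name. In the reactant the dimethylsilyl group sits on the ring carbon C7, which also bears one hydrogen. C7 is joined to C6 and to C2, and C2 carries the furyl group. The ring has five carbon atoms. As drawn, its double bonds are C6-C3 and C1-C2. In the product the silyl group sits on C6, one ring position away from its old site. The Si4-C7 bond breaks and the Si4-C6 bond forms. C7-C2 and C3-C1 rise to double bonds, while C6-C3 and C1-C2 drop to single bonds. As drawn, from left to right, this step is a [1,5]-sigmatropic shift of a silyl group around a cyclopentadiene ring.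

The forecaster reasoned that silicon should bridge two ring carbons easily. It expected the furyl group to spread charge in the transition state, and it thought the relief of contact with the silyl group should ease the climb slightly. The forecaster reasoned that conjugation with the furan stayed intact on both sides. It argued that the silyl group on C7 sat in contact with the furyl group on C2, and that this contact eased once silicon reached C6. The forecaster concluded that the shift should be mildly downhill.

For the numbers that follow, energies are given in electronic energy at ωB97M-V/def2-TZVP//B3LYP-D3(BJ)/def2-SVP in the gas phase, unless something else is named, and a barrier is counted from the reactant at its lowest located minimum. The climb to the saddle point comes out as a barrier of 13.8 kcal/mol in electronic energy above the reactant at its lowest located minimum at ωB97M-V/def2-TZVP//B3LYP-D3(BJ)/def2-SVP in the gas phase. As for the height, the blind forecast of 15.0 kcal/mol for the barrier in electronic energy above the reactant at its lowest located minimum at ωB97M-V/def2-TZVP//B3LYP-D3(BJ)/def2-SVP in the gas phase was 1.2 kcal/mol too high, which counts as a hit.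

The first correction to the bare energy gives a barrier of 13.6 kcal/mol in electronic energy with zero-point energy above the reactant at its lowest located minimum at ωB97M-V/def2-TZVP//B3LYP-D3(BJ)/def2-SVP in the gas phase. The enthalpy of activation is the enthalpy of the saddle point minus that of the reactant, with zero-point and thermal terms added to the electronic energies. Next comes a barrier of 13.2 kcal/mol in enthalpy above the reactant at its lowest located minimum at ωB97M-V/def2-TZVP//B3LYP-D3(BJ)/def2-SVP in the gas phase. The harmonic treatment then yields a barrier of 14.3 kcal/mol in free energy (harmonic, 1 atm) above the reactant at its lowest located minimum at ωB97M-V/def2-TZVP//B3LYP-D3(BJ)/def2-SVP in the gas phase. Changing the treatment of the low modes gives a barrier of 14.1 kcal/mol in free energy (low modes after Grimme, 1 atm) above the reactant at its lowest located minimum at ωB97M-V/def2-TZVP//B3LYP-D3(BJ)/def2-SVP in the gas phase. Changing the standard state gives a barrier of 14.3 kcal/mol in free energy (harmonic, 1 M) above the reactant at its lowest located minimum at ωB97M-V/def2-TZVP//B3LYP-D3(BJ)/def2-SVP in the gas phase and a barrier of 14.1 kcal/mol in free energy (low modes after Grimme, 1 M) above the reactant at its lowest located minimum at ωB97M-V/def2-TZVP//B3LYP-D3(BJ)/def2-SVP in the gas phase.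

The next thing to vary is the method, on unchanged geometries. With the saddle point and the minima on both sides kept as optimised at B3LYP-D3(BJ)/def2-SVP, the barrier in electronic energy above the reactant at its lowest located minimum in the gas phase comes to 15.9 kcal/mol at B3LYP-D3(BJ)/def2-SVP, 15.7 kcal/mol at B3LYP-D3(BJ)/def2-TZVP, 12.7 kcal/mol at PBE0-D3(BJ)/def2-TZVP and 13.8 kcal/mol at ωB97M-V/def2-TZVP. Set against B3LYP-D3(BJ)/def2-SVP, B3LYP-D3(BJ)/def2-TZVP//B3LYP-D3(BJ)/def2-SVP moves the barrier, counted from the reactant at its lowest located minimum, by 0.2 kcal/mol, which counts as about the same, both in electronic energy in the gas phase. Set against B3LYP-D3(BJ)/def2-SVP, PBE0-D3(BJ)/def2-TZVP//B3LYP-D3(BJ)/def2-SVP lowers the barrier, counted from the reactant at its lowest located minimum, by 3.1 kcal/mol, both in electronic energy in the gas phase.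

Continuum solvent comes last. Going from the gas phase to a conductor-like polarizable continuum model of toluene at B3LYP-D3(BJ)/def2-SVP, in electronic energy, moves the barrier, counted from the reactant at its lowest located minimum, by 0.5 kcal/mol, which counts as about the same. Going from the gas phase to the SMD (solvation model based on density) continuum model of toluene at B3LYP-D3(BJ)/def2-SVP, in electronic energy, moves the barrier, counted from the reactant at its lowest located minimum, by 0.4 kcal/mol, which counts as about the same. Going from the gas phase to the SMD (solvation model based on density) continuum model of acetonitrile at B3LYP-D3(BJ)/def2-SVP, in electronic energy, lowers the barrier, counted from the reactant at its lowest located minimum, by 1.1 kcal/mol.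

The step ends with a 2.0 kcal/mol reaction energy in electronic energy between the minima at the two ends of the path at B3LYP-D3(BJ)/def2-SVP in the gas phase. It has a 1.1 kcal/mol reaction energy in electronic energy between the minima at the two ends of the path at ωB97M-V/def2-TZVP//B3LYP-D3(BJ)/def2-SVP in the gas phase. It also has a 1.7 kcal/mol reaction energy in electronic energy between the separate, relaxed molecules of the two sides at ωB97M-V/def2-TZVP//B3LYP-D3(BJ)/def2-SVP in the gas phase. The blind forecast of -1.5 kcal/mol for the reaction energy in electronic energy between the separate, relaxed molecules of the two sides at ωB97M-V/def2-TZVP//B3LYP-D3(BJ)/def2-SVP in the gas phase was 3.2 kcal/mol too low.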